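`FC(F)(F)c1ccc(-[c:2]2[n:8][n:1][cH:3][n:7][n:5]2)cc1.CO[C:6]#[CH:4]`

On the azine ring, C2 carries a phenyl ring with a trifluoromethyl group para to the bond between the two rings, and C3 carries a hydrogen; on the alkyne, C6 carries a methoxy group through its oxygen, and C4 carries a hydrogen, as the reaction shows: `FC(F)(F)c1ccc(-[c:2]2[n:8][n:1][cH:3][n:7][n:5]2)cc1.CO[C:6]#[CH:4]>>CO[C:6]1=[CH:4][C@@:2]2(c3ccc(C(F)(F)F)cc3)[N:8]=[N:1][C@@H:3]1[N:7]=[N:5]2`. As drawn, from left to right, this step is a Diels-Alder reaction of an azine with an alkyne. The azine is a tetrazine: a six-membered ring of two carbons and four nitrogens, in which C2 is bonded to N5 and N8, C3 is bonded to N1 and N7, and the nitrogens stand as two adjacent pairs, N5-N7 and N8-N1. The alkyne is terminal, and C4-C6 is its triple bond. Two bonds form, C2-C4 and C3-C6: the ring carbon with the aryl group joins the alkyne carbon with the hydrogen, and the ring carbon with the hydrogen joins the alkyne carbon with the methoxy group. C2-N5, C2-N8, N7-C3 and N1-C3 drop to single bonds, N5-N7 and N8-N1 rise to double bonds, and C4-C6 is a double bond in the product. New in the product is a bicycle with C2 and C3 as bridgeheads, joined by three two-atom bridges. Each bridgehead now has four single bonds: C2 to the aryl carbon, N5, N8 and C4, and C3 to its hydrogen, N1, N7 and C6. Barriers from the separated molecules, in electronic energy, in the gas phase, on geometries optimised at B3LYP-D3(BJ)/def2-SVP. At B3LYP/def2-SVP this step's barrier is 20.9 kcal/mol, at B3LYP-D3(BJ)/def2-SVP 12.6 kcal/mol: a move by -8.3 kcal/mol. Over 182 steps of the class, computed alike, that change has a median of -9.1 kcal/mol; its middle eight tenths run from -10.9 kcal/mol to -7.2 kcal/mol: this step lies inside that span. On a next step computed alike the B3LYP/def2-SVP barrier and the class's median together estimate the barrier that B3LYP-D3(BJ)/def2-SVP would give, allowance 1.9 kcal/mol: among the steps counted the allowance covered eight of ten or more. Taken as it is, this step's barrier at B3LYP/def2-SVP misses the one at B3LYP-D3(BJ)/def2-SVP by 8.3 kcal/mol; the sum with the median is 11.8 kcal/mol, 0.8 kcal/mol the distance left: within the allowance. This step is itself among the 182 steps counted.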